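`C/[C:9](=[CH:4]/[CH:3]=O)[NH:6]O`

Four atoms make up the ring in which the bonds change at the saddle point: N6, C9, C4 and C3. In the starting material `C/[C:9](=[CH:4]/[CH:3]=O)[NH:6]O` three of the ring's sides are already bonds. N6 is attached to C9, C9 is double-bonded to C4, and C4 carries the aldehyde carbon C3. N6 also bears a hydroxyl group, and C9 a methyl group. The fourth side is the one still open.

The step closes that side and opens two of the others. N6-C3 forms. C3-C4 breaks, and so does N6-C9. That leaves C9 and C4 bonded only to each other, to the methyl group and to one hydrogen, so the carbon-carbon double bond of the reactant is drawn as a triple bond in the product. The molecule comes apart into propyne, `C#CC`, and the N-hydroxy formamide `O=CNO`.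

The saddle point and the minima on either side of it were optimised at B3LYP-D3(BJ)/def2-SVP, and the other levels are single points on those structures. What does the dispersion term do to the barrier? What does the change of level do to it? How high is the barrier at each level?

A word on conventions comes ahead of any energy: barriers are counted from the minimum at the reactant end of the path; unless something else is named they are given in electronic energy, in the gas phase, at B3LYP-D3(BJ)/def2-SVP.

I take the dispersion term as the opening item: at B3LYP-D3(BJ)/def2-SVP, in electronic energy, the D3(BJ) dispersion term moves the barrier, counted from the minimum at the reactant end of the path, by 0.0 kcal/mol, which counts as about the same. Next comes the change of level: going from B3LYP-D3(BJ)/def2-SVP to ωB97M-V/def2-TZVP//B3LYP-D3(BJ)/def2-SVP, in electronic energy in the gas phase, lowers the barrier, counted from the minimum at the reactant end of the path, by 5.5 kcal/mol.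

Now the barriers themselves for this four-atom ring: with the saddle point and the minima on both sides kept as optimised at B3LYP-D3(BJ)/def2-SVP, the barrier in electronic energy above the minimum at the reactant end of the path in the gas phase comes to 87.1 kcal/mol at B3LYP-D3(BJ)/def2-SVP, 87.1 kcal/mol at B3LYP/def2-SVP and 81.6 kcal/mol at ωB97M-V/def2-TZVP.

The reaction energies belong in a paragraph of their own. For the fragmentation to propyne and the formamide the calculation finds a reaction energy in electronic energy between the minima at the two ends of the path at B3LYP-D3(BJ)/def2-SVP in the gas phase that comes to 38.7 kcal/mol. Leaving out the dispersion term gives a reaction energy in electronic energy between the minima at the two ends of the path at B3LYP/def2-SVP//B3LYP-D3(BJ)/def2-SVP in the gas phase that comes to 36.3 kcal/mol. The third level yields a reaction energy in electronic energy between the minima at the two ends of the path at ωB97M-V/def2-TZVP//B3LYP-D3(BJ)/def2-SVP in the gas phase that comes to 32.2 kcal/mol.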